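`O=[c:5]1[o:3][c:7](-c2ccc(Cc3ccccc3)s2)[n:2][s:1]1`

Which bonds have to be made and broken here, going by the labels C7-O3, S1-C5, C7-N2 and C5-O3? Read them off the reaction as drawn: `O=[c:5]1[o:3][c:7](-c2ccc(Cc3ccccc3)s2)[n:2][s:1]1>>O=[C:5]=[O:3].c1ccc(Cc2ccc([C:7]#[N+:2][S-:1])s2)cc1`. As drawn, from left to right, this step is a loss of carbon dioxide from a 1,3,4-oxathiazol-2-one to a nitrile sulfide.

Start with the reactant, `O=[c:5]1[o:3][c:7](-c2ccc(Cc3ccccc3)s2)[n:2][s:1]1`. You see a five-membered ring at its centre, with two further rings hanging off it. Walk round the central ring by the labels: S1 is bonded to N2, N2 to C7, C7 to O3, O3 to C5, and C5 back to S1.

What sits on these atoms? C5 carries an unlabelled carbonyl oxygen. C7 carries a thiophene ring, joined through a ring carbon next to the thiophene sulfur. On the other carbon next to that sulfur stands a methylene bridge, and the bridge carries a phenyl ring. S1, N2 and O3 bear no group at all: each has just its two neighbours in the central ring.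

Now take the step apart. C7-O3 breaks and S1-C5 breaks, so the central ring is cut in two places and two fragments come away from each other. How many bonds form between atoms that were apart? None: two bonds break, and the remaining changes lie in bonds that are there from the start.

What does each fragment look like? One holds C5, its carbonyl oxygen and O3. That is carbon dioxide, `O=[C:5]=[O:3]`, and in it C5-O3 is drawn as a double bond. The other fragment holds the chain of C7, N2 and S1, with the thiophene ring still on C7 and the methylene bridge and phenyl ring still in place: `[S-:1][N+:2]#[C:7]c1ccc(Cc2ccccc2)s1`. In that product C7-N2 is drawn as a triple bond. N2 bears a formal positive charge and S1 a formal negative charge, and S1 is still bonded to N2.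

So the whole change runs over four bonds: C7-O3, S1-C5, C7-N2 and C5-O3.

At B3LYP-D3(BJ)/def2-SVP in the gas phase: electronic energies, counted from the minimum at the reactant end of the path; a bond's progress is the share made of its change in Wiberg bond order between the path's two ends. The barrier comes to 33.5 kcal/mol, the reaction energy to +7.7 kcal/mol. At the saddle point C7-O3 measures 2.05 Å (bond order 0.27) and S1-C5 measures 2.19 Å (bond order 0.53). 61%: so far, on the mean, the two breaking bonds have come at the saddle point; over 44 steps of the class, computed alike, the median is 62%, and the middle eight tenths run from 61% to 63%: this step lies at the lower edge of that span, within a point of its end. Up to a reaction energy of +8.6 kcal/mol, their median, these steps make up the less uphill half, with saddle points at a median of 62%; the other half at 62%: within a point of each other: in this class the two halves do not part; this step is of the less uphill half. Three classes, computed alike and ordered by their median reaction energies, each with that median and, behind it, the median of how far the bonds have come at its saddle points: 67 steps of the kind an allylboration of an aldehyde: -36.4 kcal/mol, 38%; 90 steps of the kind a Wolff rearrangement: -23.2 kcal/mol, 40%; this step's own class, 44 steps: +8.6 kcal/mol, 62%. In 100 of every 100 steps of this step's class the bond that stands in C7-O3's place is further along at the saddle point than the one in S1-C5's, in 0 the other way round; in 0 the two are level or no call can be made; in this step C7-O3 is the further along. On a next step of this step's class allow for one point to either side of the class's median: eight of ten or more of its steps lie within that. With the geometries unchanged, a better level, ωB97M-V/def2-TZVP, gives this step a barrier of 41.4 kcal/mol and a reaction energy of +17.5 kcal/mol. At ωB97M-V/def2-TZVP the median reaction energy for this step's class would be about +18 kcal/mol in place of +8.6 kcal/mol. At ωB97M-V/def2-TZVP the median reaction energy for the Wolff rearrangement would be about -33 kcal/mol in place of -23.2 kcal/mol.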